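How high is the barrier when a tert-butyl radical meets this alkene?

The reaction as drawn is `O(C)c1ccc(cc1)[C@@H]1[C:9](C(=O)O[C@H]1C)=[CH2:7].C[C:6](C)C>>O1[C@@H](C)[C@H](c2ccc(OC)cc2)[C:9](C1=O)[CH2:7][C:6](C)(C)C`. The step is an attack of a carbon radical on the methylene end of an alkene that bears a carbonyl group.

Which bonds change? One bond forms, C7-C6, between the radical carbon of the tert-butyl radical and the methylene carbon of the substrate. No bond breaks. C7-C9 becomes single, and the product carries its radical centre on C9.

What sits around the reacting atoms? C6 bears three methyl groups. C7 bears two hydrogens and C9. C9 is bonded to the carbonyl carbon of the ester group and to the ring carbon that bears the methoxyphenyl group. The ring of the substrate has five members, one of them an oxygen.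

How close do C7 and C6 stand at the saddle point? The optimised saddle point shows C7-C6 measuring 2.35 Å at the saddle, beside a C7-C6 distance of 1.55 Å at the path's product end.

What length does the double bond C7-C9 have in each of the three pictures? Set side by side, they give a C7-C9 length of 1.32 Å in the path's first minimum, C7-C9 measuring 1.35 Å at the transition state and C7-C9 measuring 1.48 Å at the path's product end.

How much energy does this addition demand? For the energies, values are gas-phase electronic energy, counted from the two partners' complex. OrbMol v2 (a neural network potential) yielded coordinates and energies. For this addition the calculation arrives at a barrier that comes to 1.7 kcal/mol. The barrier is counted from a single arrangement and conformer of the partners, and a lower one is not ruled out.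

Where does the step land? This step carries a -28.9 kcal/mol reaction energy from start to end of the path. The potential was built to copy ωB97M-V with def2-TZVPD.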